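`C[C:5]1(C)[CH2:3][N:8](c2cccc(C#N)c2)[C:7]1=O`

C5 carries two methyl groups and is bonded to the carbonyl carbon C7 and to the methylene carbon C3. N8, the ring nitrogen, is bonded to C3 and C7 and carries a phenyl ring with a cyano group in the meta position. These four atoms close a four-membered ring, and each of them is a reacting atom. The step as drawn is `C[C:5]1(C)[CH2:3][N:8](c2cccc(C#N)c2)[C:7]1=O>>C[C:5](C)=[CH2:3].N#Cc1cccc([N:8]=[C:7]=O)c1`. The step drawn here, read from left to right, is a [2+2] cycloreversion of a beta-lactam to an alkene and an isocyanate. Two ring bonds break, C5-C7 and C3-N8. The other two ring bonds remain: C5-C3 rises to a double bond in the alkene, and N8-C7 rises to a double bond in the isocyanate. The left side holds one molecule and the right side two.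

How high is the saddle point between these two sides? What number does the word barrier stand for once the kind of energy changes? And from which point is the count made? The answers need a convention: unless something else is named, an energy here is an electronic energy at ωB97M-V/def2-TZVP on geometries from B3LYP-D3(BJ)/def2-SVP in the gas phase and a barrier is counted from the reactant at its lowest located minimum. For the bare electronic energy the calculation finds a barrier of 59.6 kcal/mol above the reactant at its lowest located minimum, in electronic energy at ωB97M-V/def2-TZVP//B3LYP-D3(BJ)/def2-SVP in the gas phase. Zero-point energy is the next term on the way to the free energy. With it in the count, the saddle point has a barrier of 56.5 kcal/mol above the reactant at its lowest located minimum, in electronic energy with zero-point energy at ωB97M-V/def2-TZVP//B3LYP-D3(BJ)/def2-SVP in the gas phase. The step from there to enthalpy brings a barrier of 56.9 kcal/mol above the reactant at its lowest located minimum, in enthalpy at ωB97M-V/def2-TZVP//B3LYP-D3(BJ)/def2-SVP in the gas phase. The free energy of activation is the difference in Gibbs free energy between the saddle point and the starting minimum, the quantity that enters the rate of a step. In the harmonic treatment the calculation arrives at a barrier of 55.3 kcal/mol above the reactant at its lowest located minimum, in free energy (harmonic, 1 atm) at ωB97M-V/def2-TZVP//B3LYP-D3(BJ)/def2-SVP in the gas phase. With the low modes treated after Grimme, the same quantity is a barrier of 55.9 kcal/mol above the reactant at its lowest located minimum, in free energy (low modes after Grimme, 1 atm) at ωB97M-V/def2-TZVP//B3LYP-D3(BJ)/def2-SVP in the gas phase. Last comes the standard state. In the harmonic treatment, the change of standard state brings a barrier of 55.3 kcal/mol above the reactant at its lowest located minimum, in free energy (harmonic, 1 M) at ωB97M-V/def2-TZVP//B3LYP-D3(BJ)/def2-SVP in the gas phase. With the low modes after Grimme, the same change brings a barrier of 55.9 kcal/mol above the reactant at its lowest located minimum, in free energy (low modes after Grimme, 1 M) at ωB97M-V/def2-TZVP//B3LYP-D3(BJ)/def2-SVP in the gas phase.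

Now the starting point of the count. Every barrier so far stands above the reactant at its lowest located minimum, and the reactant here is one molecule. The path has a starting point of its own, the minimum at its reactant end. From that minimum the calculation finds a barrier of 59.6 kcal/mol above the minimum at the reactant end of the path, in electronic energy at ωB97M-V/def2-TZVP//B3LYP-D3(BJ)/def2-SVP in the gas phase.

Where does the step lead? The two products on the right of the drawing stand at the other end of the path. The step has a 15.7 kcal/mol reaction energy between the minima at the two ends of the path, in electronic energy at ωB97M-V/def2-TZVP//B3LYP-D3(BJ)/def2-SVP in the gas phase. The path shows a 14.1 kcal/mol reaction energy between the minima at the two ends of the path, in electronic energy at B3LYP-D3(BJ)/def2-SVP in the gas phase.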